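Bonds to make in `[N-:3]=[N+:4]=[O:5].C[C:2]#[C:8]c1ccccc1Cl>>C[c:2]1[o:5][n:4][n:3][c:8]1-c1ccccc1Cl`: O5-C2 and N3-C8. Nothing has to break outright. O5-N4, N4-N3 and C2-C8 stay in place, each with its computed order down from one end of the path to the other.

Reading the drawing: O5 and N3 are the two ends of nitrous oxide, with N4 in the middle. N4 carries the positive formal charge and N3 the negative one. The alkyne offers C2, which carries the methyl group, and C8, which carries the chlorinated benzene ring. So O5 goes onto the methyl-bearing carbon and N3 onto the aryl-bearing one. Both substituents stay on their carbons in the product, and the formal charges are gone there. As drawn, from left to right, this step is a 1,3-dipolar cycloaddition of nitrous oxide to an alkyne. At the transition state the reacting atoms form a ring of five atoms: C2, C8, N3, N4 and O5.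

Open points for this step. What does the climb to that ring cost? Which number counts as the barrier when one saddle point can be quoted at several levels? How far does the number move once a continuum solvent is switched on? And where does the step end up?

One saddle point gets several numbers here, all of them correct, so each one needs its conventions attached. The baseline first: unless something else is named, an energy here is an electronic energy at ωB97M-V/def2-TZVP on geometries from B3LYP-D3(BJ)/def2-SVP in the gas phase and a barrier is counted from the separated molecules. The saddle point of this step carries a barrier of 29.9 kcal/mol at ωB97M-V/def2-TZVP//B3LYP-D3(BJ)/def2-SVP in the gas phase, in electronic energy, above the separated molecules.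

Now keep the structures fixed and swap only the method. Level after level on the same structures (the saddle point and the minima on both sides, from B3LYP-D3(BJ)/def2-SVP), the barrier in electronic energy above the separated molecules in the gas phase reads 25.6 kcal/mol at B3LYP-D3(BJ)/def2-SVP, 30.4 kcal/mol at M06-2X/6-311+G(d,p), 29.1 kcal/mol at M06-2X/6-31G(d) and 29.9 kcal/mol at ωB97M-V/def2-TZVP. Taking the geometry's own level as the reference, in electronic energy in the gas phase, the change from B3LYP-D3(BJ)/def2-SVP to M06-2X/6-311+G(d,p)//B3LYP-D3(BJ)/def2-SVP raises the barrier, counted from the separated molecules, by 4.8 kcal/mol. For the other basis set of that functional, in electronic energy in the gas phase, the change from B3LYP-D3(BJ)/def2-SVP to M06-2X/6-31G(d)//B3LYP-D3(BJ)/def2-SVP raises the barrier, counted from the separated molecules, by 3.5 kcal/mol.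

Continuum solvent comes last, with four settings to keep apart. Going from the gas phase to a conductor-like polarizable continuum model of acetonitrile at B3LYP-D3(BJ)/def2-SVP, in electronic energy, raises the barrier, counted from the separated molecules, by 1.4 kcal/mol. Staying with that solvent, going from the gas phase to the SMD (solvation model based on density) continuum model of acetonitrile at B3LYP-D3(BJ)/def2-SVP, in electronic energy, moves the barrier, counted from the separated molecules, by 0.6 kcal/mol: the two values count as about the same. Then the other solvent: going from the gas phase to a conductor-like polarizable continuum model of toluene at B3LYP-D3(BJ)/def2-SVP, in electronic energy, moves the barrier, counted from the separated molecules, by 0.8 kcal/mol: the two values count as about the same. With its second model, going from the gas phase to the SMD (solvation model based on density) continuum model of toluene at B3LYP-D3(BJ)/def2-SVP, in electronic energy, moves the barrier, counted from the separated molecules, by 0.4 kcal/mol: the two values count as about the same.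

That leaves the far end of the path, the finished ring. The path ends with a -36.0 kcal/mol reaction energy at B3LYP-D3(BJ)/def2-SVP in the gas phase, in electronic energy, between the minima at the two ends of the path. The step closes with a -39.8 kcal/mol reaction energy at ωB97M-V/def2-TZVP//B3LYP-D3(BJ)/def2-SVP in the gas phase, in electronic energy, between the minima at the two ends of the path.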